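In the nitrile sulfide `FC(F)(F)[C:3]#[N+:2][S-:6]`, a trifluoromethyl group sits on C3, N2 carries a formal positive charge and the terminal S6 a formal negative charge. In the alkene `C[C:9](C)=[CH:7]CC#N`, two methyl groups sit on C9, while C7 bears one hydrogen and a cyanomethyl group, a methylene unit joined to a cyano group. The product side holds a single molecule, `C[C:9]1(C)[C:3](C(F)(F)F)=[N:2][S:6][C@H:7]1CC#N`. The step drawn here, read from left to right, is a 1,3-dipolar cycloaddition of a nitrile sulfide to an alkene.

The product is a five-membered ring of C9, C3, N2, S6 and C7, in which nitrogen and sulfur are neighbours. Two bonds are new on the product side. C3-C9 forms between the carbon bearing the trifluoromethyl group and the carbon bearing the two methyl groups. S6-C7 forms between the sulfur and the carbon bearing the cyanomethyl group. C9-C7, the double bond of the alkene, drops to a single bond. C3-N2 is drawn as a triple bond in the nitrile sulfide and as a double bond in the ring. N2 and S6 carry no formal charge in the product. C7 is a stereocentre there, drawn as one enantiomer.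

Each reaction energy is taken between the separate, relaxed molecules of the two sides; the geometries come from B3LYP-D3(BJ)/def2-SVP and stay the same at both levels; the energies are electronic, in the gas phase. This step's reaction energy is -40.1 kcal/mol at B3LYP/def2-SVP and -52.0 kcal/mol at B3LYP-D3(BJ)/def2-SVP: the reaction energy shifts by -11.9 kcal/mol. Over 792 counted steps of this class, the shift has its median at -10.1 kcal/mol; -11.9 kcal/mol to -8.1 kcal/mol holds eight of ten; this step, one of those counted, lies at the lower end of that span. As to a further step of the class, the reaction energy at B3LYP-D3(BJ)/def2-SVP is estimated as the one at B3LYP/def2-SVP less 10.1 kcal/mol, with a margin of 2.0 kcal/mol, that span's farthest reach from its median; what the margin covers is the shift's spread among the counted steps, not the error of either level. This step by the rule: -40.1 kcal/mol less 10.1 kcal/mol comes to -50.2 kcal/mol, where B3LYP-D3(BJ)/def2-SVP gives -52.0 kcal/mol, 1.8 kcal/mol away, inside the margin. This step's reaction energy is better taken from ωB97M-V/def2-TZVP, which on the same geometries gives -61.0 kcal/mol.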